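The bonds to be made and broken are read from the reaction as drawn, `CC[C:3]#[N+:5][N-:6]c1ccccc1.C[C:9]#[CH:7]>>CC[c:3]1[n:5][n:6](-c2ccccc2)[c:9](C)[cH:7]1`: C3-C7 and N6-C9 form. The step drawn here, read from left to right, is a 1,3-dipolar cycloaddition of a nitrile imine to an alkyne. The nitrile imine `CC[C:3]#[N+:5][N-:6]c1ccccc1` is an open chain with C3, N5 and N6 as its reacting atoms. C3 bears an ethyl group and is joined by a triple bond to N5, which carries the formal positive charge; N6, bonded to N5, carries the formal negative charge and a phenyl group. The alkyne `[CH:7]#[C:9]C` has a triple bond between C7 and C9; C7 is the terminal carbon, with one hydrogen, and C9 bears a methyl group. The new bonds pair these ends in one orientation: the hydrogen-bearing C7 meets the ethyl-bearing C3, and the methyl-bearing C9 meets the phenyl-bearing N6. No bond breaks outright; the triple bonds C3-N5 and C7-C9 of the reactants become ring bonds of the product `CC[c:3]1[cH:7][c:9](C)[n:6](-c2ccccc2)[n:5]1`, a neutral five-membered ring running C3, N5, N6, C9, C7. Each barrier stands above the separated molecules; the geometries are those optimised in the gas phase, and a solvent model enters by single-point energies on them; the barriers told here are electronic energies, all at B3LYP-D3(BJ)/def2-SVP. In the gas phase this step's barrier is 3.7 kcal/mol; in a conductor-like polarizable continuum model of toluene it is 4.7 kcal/mol: a change of +1.0 kcal/mol. Looking at all 341 counted steps of this class, the barrier shifts by a median of +1.2 kcal/mol, in eight of ten steps by +0.8 kcal/mol to +1.7 kcal/mol; this step, itself counted, lies within that span. Where a further step of this class comes in, to get the barrier in the conductor-like model of toluene, add 1.2 kcal/mol to the one in the gas phase, plus or minus 0.5 kcal/mol, the span's greatest distance from the median; the margin tells how well the one medium's barrier can stand in for the other's, nothing on the continuum model's accuracy. For the step at hand, 3.7 kcal/mol plus 1.2 kcal/mol gives 4.9 kcal/mol, while the conductor-like model of toluene gives 4.7 kcal/mol; the two lie 0.2 kcal/mol apart, inside the margin; without the 1.2 kcal/mol of the rule the gap is 1.0 kcal/mol.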